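`C1C[C:2](=[CH2:6])[C:1]1=[CH2:5].O=C[CH:9]=[CH2:8]`

Two carbon-carbon bonds have to be made in this step, C5-C8 and C6-C9, and no bond is broken outright. The diene `C1C[C:2](=[CH2:6])[C:1]1=[CH2:5]` carries two exocyclic methylene groups, C5 and C6, on neighbouring atoms C1 and C2 of a four-membered ring. The partner `O=C[CH:9]=[CH2:8]` offers the alkene C8-C9, with the aldehyde group on C9. In the product `O=C[C@@H:9]1[CH2:6][C:2]2=[C:1](CC2)[CH2:5][CH2:8]1` the bonds C5-C1, C2-C6 and C8-C9 each drop to a single bond, while C1-C2 rises to a double bond shared by the old four-membered ring and a new six-membered one.

At the saddle point the reacting atoms form a ring of six atoms, with the diene s-cis and the approach exo. This saddle point and the minima on both sides were optimised at B3LYP-D3(BJ)/def2-SVP; every other level discussed below is a single point on those geometries.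

How high is the barrier, and how does the number differ between the levels applied to this one case? As a convention, energies are given in electronic energy at B3LYP-D3(BJ)/def2-SVP in the gas phase, unless something else is named, and a barrier is counted from the separated molecules. The geometry's own level yields a barrier in electronic energy above the separated molecules at B3LYP-D3(BJ)/def2-SVP in the gas phase that comes to 9.9 kcal/mol, and for the step as a whole it yields a reaction energy in electronic energy between the separate, relaxed molecules of the two sides at B3LYP-D3(BJ)/def2-SVP in the gas phase that comes to -42.6 kcal/mol.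

What does the dispersion term contribute? With that term left out, the calculation finds a barrier in electronic energy above the separated molecules at B3LYP/def2-SVP//B3LYP-D3(BJ)/def2-SVP in the gas phase that comes to 17.9 kcal/mol. Accordingly, at B3LYP-D3(BJ)/def2-SVP, in electronic energy, the D3(BJ) dispersion term lowers the barrier, counted from the separated molecules, by 8.0 kcal/mol.

Next comes a change of basis set alone. On the same geometries the result is a barrier in electronic energy above the separated molecules at B3LYP-D3(BJ)/def2-TZVP//B3LYP-D3(BJ)/def2-SVP in the gas phase that comes to 13.6 kcal/mol, and going from B3LYP-D3(BJ)/def2-SVP to B3LYP-D3(BJ)/def2-TZVP//B3LYP-D3(BJ)/def2-SVP, in electronic energy in the gas phase, raises the barrier, counted from the separated molecules, by 3.7 kcal/mol. Its companion value is a reaction energy in electronic energy between the separate, relaxed molecules of the two sides at B3LYP-D3(BJ)/def2-TZVP//B3LYP-D3(BJ)/def2-SVP in the gas phase that comes to -34.3 kcal/mol.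

The third family of levels appears with two basis sets. For one of them, going from B3LYP-D3(BJ)/def2-SVP to ωB97X-D/6-311+G(d,p)//B3LYP-D3(BJ)/def2-SVP, in electronic energy in the gas phase, raises the barrier, counted from the separated molecules, by 5.9 kcal/mol. For the other, going from B3LYP-D3(BJ)/def2-SVP to ωB97X-D/def2-TZVP//B3LYP-D3(BJ)/def2-SVP, in electronic energy in the gas phase, raises the barrier, counted from the separated molecules, by 7.1 kcal/mol.

There remains one level, for which the computed result is a barrier in electronic energy above the separated molecules at PBE0-D3(BJ)/def2-TZVP//B3LYP-D3(BJ)/def2-SVP in the gas phase that comes to 10.0 kcal/mol. Here going from B3LYP-D3(BJ)/def2-SVP to PBE0-D3(BJ)/def2-TZVP//B3LYP-D3(BJ)/def2-SVP, in electronic energy in the gas phase, moves the barrier, counted from the separated molecules, by 0.1 kcal/mol, which counts as about the same. Outside that comparison, ωB97M-V/def2-TZVP, which benchmarks usually find more accurate, gives this step a barrier of 17.7 kcal/mol and a reaction energy of -43.8 kcal/mol on the same geometries.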